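Two sets of substituents frame this case. In `C[CH:9]=[N+:8]=[N-:3]` the terminal carbon C9 bears one methyl group and one hydrogen, N8 carries the formal positive charge, and the terminal nitrogen N3 carries the formal negative charge. In `C[C:5]#[C:7]C` each of the alkyne carbons C5 and C7 bears one methyl group. The reaction as drawn is `C[CH:9]=[N+:8]=[N-:3].C[C:5]#[C:7]C>>C[C@@H:9]1[N:8]=[N:3][C:7](C)=[C:5]1C`.

The step drawn here, read from left to right, is a 1,3-dipolar cycloaddition of a diazo compound to an alkyne.

Two bonds form, C9-C5 and N3-C7, and a ring of five atoms closes. C5-C7 drops to a double bond, and C9-N8 drops to a single bond. In the drawn product C9 is a saturated ring carbon.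

The forecaster reasoned that the methyl group on C9 would make this carbon more electron rich. It reasoned that the two methyl groups on the alkyne would make it a poorer electron acceptor. The forecaster expected the main orbital interaction to weaken and the barrier to stand above that of the unsubstituted parent pair. On the energy of the whole step, the forecaster reasoned that two pi bonds would be traded for two sigma bonds. It expected the step to run downhill, with the saturated C9 and the neighbouring methyl groups on C5 and C9 taking some of that gain back.

Here the level is ωB97M-V/def2-TZVP//B3LYP-D3(BJ)/def2-SVP in the gas phase, energies are told in electronic energy and a barrier is measured from the separated molecules, save where something else is named. The calculation places the saddle point at an 18.1 kcal/mol barrier in electronic energy above the separated molecules at ωB97M-V/def2-TZVP//B3LYP-D3(BJ)/def2-SVP in the gas phase. For the height of this climb, the blind forecast of 16.0 kcal/mol for the barrier in electronic energy above the separated molecules at ωB97M-V/def2-TZVP//B3LYP-D3(BJ)/def2-SVP in the gas phase proved 2.1 kcal/mol too low.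

Zero-point energy is the vibrational energy that a molecule keeps even in its lowest vibrational state. With that term included, the saddle point lies at a 19.6 kcal/mol barrier in electronic energy with zero-point energy above the separated molecules at ωB97M-V/def2-TZVP//B3LYP-D3(BJ)/def2-SVP in the gas phase. The enthalpy scale has an 18.7 kcal/mol barrier in enthalpy above the separated molecules at ωB97M-V/def2-TZVP//B3LYP-D3(BJ)/def2-SVP in the gas phase. Passing to free energy brings in a 31.7 kcal/mol barrier in free energy (harmonic, 1 atm) above the separated molecules at ωB97M-V/def2-TZVP//B3LYP-D3(BJ)/def2-SVP in the gas phase. The treatment of the low modes then yields a 31.2 kcal/mol barrier in free energy (low modes after Grimme, 1 atm) above the separated molecules at ωB97M-V/def2-TZVP//B3LYP-D3(BJ)/def2-SVP in the gas phase. With the harmonic treatment kept and the standard state changed, the figure is a 29.8 kcal/mol barrier in free energy (harmonic, 1 M) above the separated molecules at ωB97M-V/def2-TZVP//B3LYP-D3(BJ)/def2-SVP in the gas phase. Both changes at once leave a 29.3 kcal/mol barrier in free energy (low modes after Grimme, 1 M) above the separated molecules at ωB97M-V/def2-TZVP//B3LYP-D3(BJ)/def2-SVP in the gas phase.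

What remains is where the step leads. The geometry level gives a reaction energy of -50.0 kcal/mol in electronic energy between the minima at the two ends of the path at B3LYP-D3(BJ)/def2-SVP in the gas phase. The path closes with a reaction energy of -54.7 kcal/mol in electronic energy between the minima at the two ends of the path at ωB97M-V/def2-TZVP//B3LYP-D3(BJ)/def2-SVP in the gas phase. The separated species show a reaction energy of -57.9 kcal/mol in electronic energy between the separate, relaxed molecules of the two sides at ωB97M-V/def2-TZVP//B3LYP-D3(BJ)/def2-SVP in the gas phase. The blind forecast of -42.0 kcal/mol for the reaction energy in electronic energy between the separate, relaxed molecules of the two sides at ωB97M-V/def2-TZVP//B3LYP-D3(BJ)/def2-SVP in the gas phase proved 15.9 kcal/mol too high.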